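Where on its path does the saddle point of this step lie, and does it go with its class: `CO[C:2]1=[C:3](COC(C)=O)[CH2:8][N:9]=[N:6][CH2:5]1>>CO[C:2]([C:3](COC(C)=O)=[CH2:8])=[CH2:5].[N:9]#[N:6]`?

Let us begin with the bonds that have to change. Two bonds have to break, C8-N9 and C5-N6, and these are the two carbon-nitrogen bonds of the ring. Nothing in the drawing joins atoms that were apart at the start.

As drawn, from left to right, this step is a retro-Diels-Alder loss of dinitrogen from a 3,6-dihydropyridazine to a diene.

Now look at the reactant, `CO[C:2]1=[C:3](COC(C)=O)[CH2:8][N:9]=[N:6][CH2:5]1`. It is a ring of six atoms, and going round it we meet C2, C3, C8, N9, N6 and C5. The two nitrogens, N6 and N9, share a double bond and carry no substituent. C8 and C5 are ring methylene groups, each with two hydrogens, and each stands between a nitrogen and a carbon of the ring's carbon-carbon double bond. That double bond is C3-C2, and its two carbons carry all the substituents of the ring. C2 bears a methoxy group. C3 bears an acetoxymethyl group, a methylene joined through oxygen to an acetyl group. So C5 is the neighbour of the carbon with the methoxy group, and C8 is the neighbour of the carbon with the acetoxymethyl group.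

Now read across the arrow. The two nitrogens leave as dinitrogen, `[N:9]#[N:6]`, and N6-N9 goes from the double bond of the ring to the triple bond of that molecule. C8-C3 rises to a double bond. C2-C5 rises to a double bond. C3-C2 drops to a single bond. The four carbons C8, C3, C2 and C5 now make up the chain of the diene, `[CH2:8]=[C:3](COC(C)=O)[C:2](=[CH2:5])OC`, with methylene ends at C8 and C5. The methoxy group is still on C2 and the acetoxymethyl group is still on C3. Six bonds change in the same step, and the ring is gone.

A bond's progress is the share made of its change in Wiberg bond order from end to end of the path; the energies, electronic, in the gas phase, at B3LYP-D3(BJ)/def2-SVP, count from the minimum at the reactant end of the path.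

This step's barrier is 10.2 kcal/mol and its reaction energy -34.7 kcal/mol.

The saddle point has C8-N9 at 1.78 Å (bond order 0.62) and C5-N6 at 1.88 Å (bond order 0.57).

There the two breaking bonds have come 38% of their way on the mean; in its class, 274 steps computed alike, the median is 38% and eight of ten lie between 35% and 41%: this step lies inside that span.

Of these steps the half with a reaction energy of -31.5 kcal/mol or under has its saddle points at a median of 38%, the other half at 39%: within a point of each other: in this class the two halves do not part; this step is of the more downhill half.

Three classes computed alike, in the order of their median reaction energies, each with that median and with the median of how far the bonds have come at its saddle points: this step's class, 274 steps: -31.5 kcal/mol, 38%; a 1,3-dipolar cycloaddition of an azimine to an alkene, 45 steps: -26.9 kcal/mol, 39%; an electrocyclic ring opening of a cyclobutene, 210 steps: -9.5 kcal/mol, 45%.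

Within 3 points of the median of this step's class: there lie eight of ten or more of its steps, and so much a next step of the class has to allow for.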